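What sits on the reacting atoms? In `C1N(CCC1)CCNC(c1c(O)cc(c([c:4]1)OC[CH:6]=[CH2:5])O)=O>>C1CN(CC1)CCNC(=O)c1c(cc(O)c2[c:4]1[CH2:5][CH:6]CO2)O`, C4 is a ring carbon that bears the unpaired electron and no hydrogen. Its two neighbours in the ring carry the amide group and the allyloxy group. C5 is the terminal methylene of the allyl group, and C6 is its inner alkene carbon. The change drawn is an attack of an aryl radical on an allyl group that makes a six-membered ring. Which bonds have to change? C5-C4 forms, and C5-C6 turns into a single bond. The unpaired electron sits on C6 in the product.

What could be said before any calculation? The forecaster reasoned that an aryl radical would be very reactive and that its addition to a terminal alkene carbon should release much energy. It reasoned that the short tether would add a penalty to the barrier. The forecaster expected an early transition state with a long forming bond.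

What has to be known next is the distance between the two atoms that join. The calculation shows C5-C4 at 2.29 Å in the transition structure, against a C5-C4 distance of 1.52 Å in the path's last minimum. The blind guess of 2.29 Å for C5-C4 at the saddle was right to the printed digit. And the alkene bond? Its values are a C5-C6 distance of 1.33 Å at the reactant end of the path, a C5-C6 distance of 1.35 Å at the saddle point and a C5-C6 distance of 1.49 Å at the product end.

How high is the step? Gas-phase electronic energy is meant, counted from the starting minimum. Coordinates and energies were produced by a neural network potential named OrbMol v2. The calculation puts the step at a 6.5 kcal/mol barrier. The blind guess of 7.5 kcal/mol for the barrier turned out 1.0 kcal/mol too high. And where does the step finish? Here the computed answer is a reaction energy of -33.1 kcal/mol, from start to end of the path. The path started from one starting conformer. The potential approximates ωB97M-V/def2-TZVPD.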